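The bonds of this step change in a ring of five reacting atoms at the saddle point, and the reaction as drawn is `CS(=O)(=O)[N:4]=[N+:8]=[N-:3].COC[CH:2]=[C:5](C)C>>COC[C@@H:2]1[N:3]=[N:8][N:4](S(C)(=O)=O)[C:5]1(C)C`. As drawn, from left to right, this step is a 1,3-dipolar cycloaddition of an azide to an alkene.

Take the two partners as a chemist reads them on the page. The azide `CS(=O)(=O)[N:4]=[N+:8]=[N-:3]` carries a methylsulfonyl group on N4, and N3 is the other end of its nitrogen chain, with N8 in the middle. The alkene `COC[CH:2]=[C:5](C)C` has two methyl groups on C5 and a methoxymethyl group on C2. In the product N4 is bonded to C5 and N3 to C2, so C2, C5, N4, N8 and N3 make up a new ring. The drawing asks for two new bonds: N4-C5 forms at the substituted nitrogen, and N3-C2 forms at the other end of the azide. In the same step C5-C2 drops to a single bond, and N4-N8 drops to a single bond too.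

Anyone planning this reaction asks two things. How high is the barrier? And how far does that number differ from one level of theory to another?

The saddle point and the minima on both sides were optimised at B3LYP-D3(BJ)/def2-SVP, and every other level here is a single point on those geometries. From here on, unless something else is named, an energy here is an electronic energy at B3LYP-D3(BJ)/def2-SVP in the gas phase, and a barrier is counted from the separated molecules. The saddle point carries a barrier in electronic energy above the separated molecules at B3LYP-D3(BJ)/def2-SVP in the gas phase that comes to 9.3 kcal/mol. Next comes a barrier in electronic energy above the separated molecules at B3LYP/def2-SVP//B3LYP-D3(BJ)/def2-SVP in the gas phase that comes to 18.9 kcal/mol. A further single point brings a barrier in electronic energy above the separated molecules at M06-2X/6-311+G(d,p)//B3LYP-D3(BJ)/def2-SVP in the gas phase that comes to 15.0 kcal/mol. Then the calculation has a barrier in electronic energy above the separated molecules at M06-2X/def2-TZVP//B3LYP-D3(BJ)/def2-SVP in the gas phase that comes to 20.1 kcal/mol. The remaining single point brings a barrier in electronic energy above the separated molecules at ωB97X-D/def2-TZVP//B3LYP-D3(BJ)/def2-SVP in the gas phase that comes to 19.4 kcal/mol.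

And the step as a whole, from the two partners to the ring? The structures on both sides come to a reaction energy in electronic energy between the separate, relaxed molecules of the two sides at B3LYP-D3(BJ)/def2-SVP in the gas phase that comes to -33.3 kcal/mol. Next stands a reaction energy in electronic energy between the separate, relaxed molecules of the two sides at B3LYP/def2-SVP//B3LYP-D3(BJ)/def2-SVP in the gas phase that comes to -23.0 kcal/mol. Then comes a reaction energy in electronic energy between the separate, relaxed molecules of the two sides at M06-2X/6-311+G(d,p)//B3LYP-D3(BJ)/def2-SVP in the gas phase that comes to -37.4 kcal/mol. After it stands a reaction energy in electronic energy between the separate, relaxed molecules of the two sides at M06-2X/def2-TZVP//B3LYP-D3(BJ)/def2-SVP in the gas phase that comes to -30.7 kcal/mol. The series closes with a reaction energy in electronic energy between the separate, relaxed molecules of the two sides at ωB97X-D/def2-TZVP//B3LYP-D3(BJ)/def2-SVP in the gas phase that comes to -29.7 kcal/mol.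

What separates each barrier from the one at the geometry's own level? At B3LYP-D3(BJ)/def2-SVP, in electronic energy, the D3(BJ) dispersion term lowers the barrier, counted from the separated molecules, by 9.6 kcal/mol. Taking the remaining levels in the same order, in electronic energy in the gas phase, the change from B3LYP-D3(BJ)/def2-SVP to M06-2X/6-311+G(d,p)//B3LYP-D3(BJ)/def2-SVP raises the barrier, counted from the separated molecules, by 5.7 kcal/mol. In electronic energy in the gas phase, the change from B3LYP-D3(BJ)/def2-SVP to M06-2X/def2-TZVP//B3LYP-D3(BJ)/def2-SVP raises the barrier, counted from the separated molecules, by 10.8 kcal/mol. In electronic energy in the gas phase, the change from B3LYP-D3(BJ)/def2-SVP to ωB97X-D/def2-TZVP//B3LYP-D3(BJ)/def2-SVP raises the barrier, counted from the separated molecules, by 10.1 kcal/mol.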